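The question is what barrier and what reaction energy each level of theory gives for the step below when the geometries stay those of a single optimisation.

The step as drawn is `N#CC[N:5]=[N+:8]=[N-:3].COC(=O)C1=CC(=O)[CH:7]=[CH:4]C1=O>>COC(=O)C1=CC(=O)[C@H:7]2[N:5](CC#N)[N:8]=[N:3][C@H:4]2C1=O`. On the azide, N5 carries a methylene group, and that methylene group bears the cyano group. N8 is the central nitrogen with the formal positive charge, and N3 is the terminal nitrogen with the formal negative charge. In the six-membered ring of the other molecule, C7 and C4 are the two carbons of a double bond, and each of them carries one hydrogen and is bonded to a ring carbonyl carbon. The carbonyl carbon on C4 is joined to the ring carbon that bears the ester group, and the carbonyl carbon on C7 is joined to a ring carbon that bears a hydrogen. Two bonds must form, N5-C7 and N3-C4. N5-N8 drops to a single bond, and C7-C4 drops to a single bond. The step drawn here, read from left to right, is a 1,3-dipolar cycloaddition of an azide to an alkene.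

The saddle point and the minima on both sides were optimised at B3LYP-D3(BJ)/def2-SVP. At the saddle point, N5, N8, N3, C4 and C7 form a ring of five atoms. How high is the barrier at the level of the geometries, what do the other levels give as single points, and how far does each lie from that first value?

Unless the sentence names something else, read every energy as electronic energy at B3LYP-D3(BJ)/def2-SVP in the gas phase and every barrier as measured from the separated molecules. For the level of the geometries, the calculation gives a barrier that comes to 7.5 kcal/mol in electronic energy above the separated molecules at B3LYP-D3(BJ)/def2-SVP in the gas phase. A single point on the same structures yields a barrier that comes to 16.7 kcal/mol in electronic energy above the separated molecules at B3LYP/6-31G(d)//B3LYP-D3(BJ)/def2-SVP in the gas phase. The next single point has a barrier that comes to 12.2 kcal/mol in electronic energy above the separated molecules at B3LYP-D3(BJ)/def2-TZVP//B3LYP-D3(BJ)/def2-SVP in the gas phase. Another computed value is a barrier that comes to 11.0 kcal/mol in electronic energy above the separated molecules at PBE0-D3(BJ)/def2-TZVP//B3LYP-D3(BJ)/def2-SVP in the gas phase. The series closes with a barrier that comes to 12.8 kcal/mol in electronic energy above the separated molecules at ωB97X-D/6-311+G(d,p)//B3LYP-D3(BJ)/def2-SVP in the gas phase.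

What of the step from the two reactants to the product? The level of the geometries has a reaction energy that comes to -22.0 kcal/mol in electronic energy between the separate, relaxed molecules of the two sides at B3LYP-D3(BJ)/def2-SVP in the gas phase. The first single point yields a reaction energy that comes to -15.0 kcal/mol in electronic energy between the separate, relaxed molecules of the two sides at B3LYP/6-31G(d)//B3LYP-D3(BJ)/def2-SVP in the gas phase. The second has a reaction energy that comes to -15.0 kcal/mol in electronic energy between the separate, relaxed molecules of the two sides at B3LYP-D3(BJ)/def2-TZVP//B3LYP-D3(BJ)/def2-SVP in the gas phase. The third comes out with a reaction energy that comes to -24.1 kcal/mol in electronic energy between the separate, relaxed molecules of the two sides at PBE0-D3(BJ)/def2-TZVP//B3LYP-D3(BJ)/def2-SVP in the gas phase. The fourth has a reaction energy that comes to -25.8 kcal/mol in electronic energy between the separate, relaxed molecules of the two sides at ωB97X-D/6-311+G(d,p)//B3LYP-D3(BJ)/def2-SVP in the gas phase.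

That leaves the shifts of the barrier, taken in the same order of levels. To begin with, going from B3LYP-D3(BJ)/def2-SVP to B3LYP/6-31G(d)//B3LYP-D3(BJ)/def2-SVP, in electronic energy in the gas phase, raises the barrier, counted from the separated molecules, by 9.2 kcal/mol. Next, going from B3LYP-D3(BJ)/def2-SVP to B3LYP-D3(BJ)/def2-TZVP//B3LYP-D3(BJ)/def2-SVP, in electronic energy in the gas phase, raises the barrier, counted from the separated molecules, by 4.7 kcal/mol. In the same way, going from B3LYP-D3(BJ)/def2-SVP to PBE0-D3(BJ)/def2-TZVP//B3LYP-D3(BJ)/def2-SVP, in electronic energy in the gas phase, raises the barrier, counted from the separated molecules, by 3.5 kcal/mol. Lastly, going from B3LYP-D3(BJ)/def2-SVP to ωB97X-D/6-311+G(d,p)//B3LYP-D3(BJ)/def2-SVP, in electronic energy in the gas phase, raises the barrier, counted from the separated molecules, by 5.3 kcal/mol.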